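`C[C@H:1]1[C:9](=[O:8])[CH2:2][CH:7]=[C:4]1Cc1ccccc1`

Two bonds to break, C1-C9 and C2-C9, and none to make, in `C[C@H:1]1[C:9](=[O:8])[CH2:2][CH:7]=[C:4]1Cc1ccccc1>>C/[CH:1]=[C:4](/Cc1ccccc1)[CH:7]=[CH2:2].[C-:9]#[O+:8]`.

The step drawn here, read from left to right, is a cheletropic loss of carbon monoxide from a cyclic ketone to a diene.

The reactant is a five-membered ring ketone: C9 carries the carbonyl oxygen O8 and is bonded to C1 and C2, while C4 and C7 share the ring double bond. C1 is a stereocentre bearing a methyl group and one hydrogen, and it is bonded to C4, which carries the benzyl group. C2 is a methylene carbon bonded to C7, which has one hydrogen. With C9 gone, C1 and C2 are the ends of a four-carbon chain running through C4 and C7. C1-C4 rises to a double bond, C7-C2 rises to a double bond, and C4-C7 drops to a single bond. In the diene, C2 is a methylene end, and the methyl and benzyl groups are drawn trans across C1-C4. C9 and O8 leave as carbon monoxide: C9-O8 is drawn double in the ketone and triple in the small molecule, with a formal negative charge on C9 and a formal positive charge on O8.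

The structures are the gas-phase ones throughout, and a solvent model is laid on them in single-point calculations; the zero of every barrier is the reactant at its lowest located minimum; all barriers rest on electronic energies from B3LYP-D3(BJ)/def2-SVP. This step has a barrier of 59.3 kcal/mol in a conductor-like polarizable continuum model of acetonitrile and one of 60.6 kcal/mol in the SMD (solvation model based on density) continuum model of acetonitrile, a shift of +1.3 kcal/mol with the change of model. Taking the 453 counted steps of the class together, a median shift of +1.3 kcal/mol is found, and a span of +1.0 kcal/mol to +2.1 kcal/mol for eight of ten; this step belongs to those counted and lies within that span. When a further step of the class is taken up, its barrier in the conductor-like model of acetonitrile plus 1.3 kcal/mol stands for the one in the SMD model of acetonitrile; the margin that goes with the estimate is 0.8 kcal/mol (so far does the span reach from its median); no error of a continuum model is in that margin, only the spread of the shift; the margin of this class is larger than half of its median shift (0.8 kcal/mol against 1.3 kcal/mol): in eight of ten counted steps the barrier shifts the same way, by +1.0 kcal/mol at one end and +2.1 kcal/mol at the other. Put to this step, the rule gives 59.3 kcal/mol plus 1.3 kcal/mol, or 60.6 kcal/mol: to the tenth the barrier computed in the SMD model of acetonitrile; with nothing added the gap would be 1.3 kcal/mol.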